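The problem as it is set: `[H]/N=[C:1](\[O:9]N)[C:2](=C)[CH3:5]>>N[O:9][CH3:5].C=[C:2]=[C:1]=N` is a single step in which one molecule falls apart into two. How high is the barrier, and how long are C5-O9, C5-C2 and C1-O9 at the transition state? The convention for the answer is this: barriers are counted from the reactant as the data set optimised it on its own; unless something else is named they are given in electronic energy, in the gas phase, at B3LYP-D3/TZVP. The energies are the RGD1 data set's own, at B3LYP-D3/TZVP; the set assigned the saddle point to this reaction with a trained classifier and reports no path followed from it at a DFT level; bond orders and charges are ours, at B3LYP-D3(BJ)/def2-SVP on the data set's geometries.

What has to be known to begin with is simply what is bonded to what. In the reactant `[H]/N=[C:1](\[O:9]N)[C:2](=C)[CH3:5]`, C1 carries the imine nitrogen, the oxygen O9 with its amino group, and the carbon C2. C2 in turn holds a methylene group by a double bond and the methyl carbon C5. On the product side stand `N[O:9][CH3:5]` and `C=[C:2]=[C:1]=N`. Comparing the two sides, C5-O9 forms, C5-C2 breaks and C1-O9 breaks. The reacting atoms C1, O9, C5 and C2 make up a ring of four atoms at the transition state.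

What can be said about the height of the barrier from the structures alone? The forecaster reasoned that a saturated methyl carbon would have to sit in a five-coordinate-like arrangement between the carbon it leaves and the oxygen it joins. It reasoned that an alkyl shift through a four-membered ring should be electronically disfavoured. The forecaster thought that the new double bond of the cumulene would repay only part of the cost at the saddle point, since the chain should still be bent there. On the helping side, the forecaster judged that the aminooxy oxygen should be a fair leaving group and that the imine nitrogen could support a partly cationic C1. From this it expected a barrier above the usual pericyclic values.

For this case the calculation gives a barrier of 116.5 kcal/mol in electronic energy at B3LYP-D3/TZVP in the gas phase (above the reactant as the data set optimised it on its own). On the height of the barrier: the blind forecast of 66.0 kcal/mol for the barrier in electronic energy at B3LYP-D3/TZVP in the gas phase (above the reactant as the data set optimised it on its own) came out 50.5 kcal/mol too low.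

What does the product side cost? The calculation gives a reaction energy of 58.8 kcal/mol in electronic energy at B3LYP-D3/TZVP in the gas phase (between the molecules of the two sides, each as the data set optimised it on its own). For the back reaction, methoxyamine adding to the cumulene, it gives a reverse barrier of 57.7 kcal/mol in electronic energy at B3LYP-D3/TZVP in the gas phase (above the separate products, each as the data set optimised it on its own).

Where do the atoms stand at the saddle point? The forecaster expected both breaking bonds to be stretched by like amounts, and it guessed that the carbon-carbon one would be slightly the longer of the two. The geometry from the calculation shows 1.85 Å for C5-O9 and 2.46 Å for C5-C2 and 1.60 Å for C1-O9 at the transition state. For the carbon-carbon bond, the forecast of 2.15 Å for C5-C2 came out 0.31 Å too short. For the carbon-oxygen bond, the forecast of 1.98 Å for C1-O9 came out 0.38 Å too long.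

Lengths of bonds between different elements are awkward to compare, and a sceptic asks for a common measure. Here by bond order is meant the Wiberg bond order in the IAO basis, by charge the IAO charge, at B3LYP-D3(BJ)/def2-SVP on the data set's geometries. On that measure, the bond order of C5-C2 at the transition state, 0.37, is smaller than that of C1-O9, 0.65. On how far each breaking bond has come: C5-C2 has made 64% of its change in bond order at the transition state, and C1-O9 has made 35% of its change in bond order. For the new bond, C5-O9 has made 49% of its change in bond order. What of the bond that stays in the cumulene? The calculation finds C1-C2 with a bond order of 1.27. Is C1 cationic at the saddle point? The calculation puts a charge of 0.31 e on C1 and a charge of -0.25 e on C2.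

The answer: a barrier of 116.5 kcal/mol in electronic energy at B3LYP-D3/TZVP in the gas phase (above the reactant as the data set optimised it on its own); C5-O9 at 1.85 Å and C5-C2 at 2.46 Å and C1-O9 at 1.60 Å at the transition state.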